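Around the reacting atoms of `C[C:7](=[O:3])[N:2](C)[SiH2:5]c1ccccc1>>C/[C:7]([O:3][SiH2:5]c1ccccc1)=[N:2]\C`, the drawing shows a nitrogen, N2, that carries a methyl group, the silicon Si5 and the carbonyl carbon C7. As drawn, from left to right, this step is a 1,3-shift of a silyl group from nitrogen to oxygen. The reactant is an amide of acetic acid: C7 bears a methyl group, a double bond to O3 and a single bond to N2. The silicon Si5 bears a phenyl ring and two hydrogen atoms, and its fourth bond in the reactant goes to N2. O3 carries no atom beyond C7 on this side. The atoms O3, C7 and N2 form a chain of three, and Si5 stands at the nitrogen end of it. The product is a silyl imidate, an isomer of the reactant, in which O3 links C7 to Si5 and N2 is bonded to C7 and to its methyl group alone. Si5-O3 is the new bond on the product side, and Si5-N2 is lost. N2-C7 rises to a double bond, and C7-O3 drops to a single bond. Both molecules are drawn neutral, with formal charges on none of their atoms. The new double bond is drawn with the methyl group of N2 on the same side as the methyl group of C7. Only the level of the energy changes: the geometries are those of B3LYP-D3(BJ)/def2-SVP; a reaction energy is the difference between the reactant and the product, each at its lowest located minimum; all energies are electronic energies in the gas phase. At B3LYP-D3(BJ)/def2-SVP this step's reaction energy is 5.6 kcal/mol; at ωB97M-V/def2-TZVP it is 4.0 kcal/mol: the reaction energy shifts by -1.6 kcal/mol. Over 198 counted steps of this class, the same change of level shifts the reaction energy by -1.7 kcal/mol in the median, by -2.9 kcal/mol to -1.3 kcal/mol in eight of ten; among those counted, this step lies inside that span. For a further step of this class, the reaction energy at ωB97M-V/def2-TZVP is estimated as the one at B3LYP-D3(BJ)/def2-SVP less 1.7 kcal/mol, give or take 1.2 kcal/mol (how far the span above reaches from its median); it is the shift's spread that the margin measures: how near either level comes to the true value is another matter. Worked on this step, 5.6 kcal/mol less 1.7 kcal/mol makes 3.9 kcal/mol, where ωB97M-V/def2-TZVP gives 4.0 kcal/mol; the difference, 0.1 kcal/mol, is inside the margin.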